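What stands on and beside the reacting atoms? The step `Cc1cn([CH3:3])[n:9][cH:7]1>>Cc1c[n+]([CH2-:3])[nH:9][cH:7]1` starts from a five-membered ring with two adjacent nitrogens; a methyl group, C3, sits on one of them, right beside N9, which bears neither hydrogen nor any group. A hydrogen-nitrogen bond forms and a carbon-hydrogen bond breaks: this step and the other members of its class, steps that start from one molecule, taken from two public data sets and computed anew, share this pattern of bonds. Membership goes by the changing bonds and by which of them share an atom, not by what else the molecule bears; the largest member has 9 non-hydrogen atoms.

What else stands near those atoms? The reactant is a pyrazole with a second methyl group, this one on a ring carbon. C3 carries H3 and two further hydrogens. N9 has C7 as its other ring neighbour, and C7 bears one hydrogen. The next ring atom beyond C7 is the carbon with the second methyl group.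

Which bonds change, and between which atoms? C3-H3 breaks and N9-H3 forms, and H3 ends on N9. C3 and N9 share no bond: the methylated ring nitrogen stands between them.

What is new in the product? N9 now bears the former H3 and no formal charge. C3 is a methylene end with two hydrogens left and a formal negative charge. The ring nitrogen bonded to C3 bears a formal positive charge, and the two charges on neighbouring atoms leave the molecule neutral overall.

The geometries come from B3LYP-D3(BJ)/def2-SVP; the barriers, electronic energies in the gas phase, count from the minimum at the reactant end of the path. This step's barrier reads 69.3 kcal/mol at B3LYP-D3(BJ)/def2-SVP and 70.1 kcal/mol at ωB97M-V/def2-TZVP, a move by +0.8 kcal/mol. Over 223 steps of the class, computed alike, that change has a median of -0.8 kcal/mol; its middle eight tenths run from -2.2 kcal/mol to +1.9 kcal/mol: this step lies inside that span. The class moves by -0.8 kcal/mol in the median, by less than its allowance; on a single step the median may help or not; what carries over to a next step computed alike is the barrier at B3LYP-D3(BJ)/def2-SVP plus the class's median, with an allowance of 2.7 kcal/mol, as an estimate of the barrier at ωB97M-V/def2-TZVP: it held in eight of ten or more of these steps. On this step itself the barrier at B3LYP-D3(BJ)/def2-SVP lies 0.8 kcal/mol from the one at ωB97M-V/def2-TZVP; the median added brings it to 68.5 kcal/mol, 1.6 kcal/mol away: within the allowance; on this step the median added makes the miss larger, not smaller. The 223 steps counted include this step.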